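Let's look at this one together, and you start with the drawing: `Fc1cccc([N:5]=[N+:1]=[N-:3])c1.C[C:6]#[C:9]C(F)(F)F>>C[c:6]1[n:5](-c2cccc(F)c2)[n:1][n:3][c:9]1C(F)(F)F`. What sits on the reacting atoms? On the left, N5 carries a phenyl ring with one fluorine on it, N1 is the central nitrogen with the formal plus charge, and N3 is the bare end with the formal minus charge. In the partner, C6 carries a methyl group and C9 carries a trifluoromethyl group, and these two carbons share the triple bond.

What joins what? N5-C6 forms, linking the nitrogen that bears the aryl ring to the carbon that bears the methyl group. N3-C9 forms as well, linking the bare nitrogen to the carbon that bears the trifluoromethyl group. On the right you can count the five ring atoms: N5, N1, N3, C9 and C6.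

The step drawn here, read from left to right, is a 1,3-dipolar cycloaddition of an azide to an alkyne.

The saddle point and the minima on both sides were optimised at B3LYP-D3(BJ)/def2-SVP, and every other level you meet today is a single point on those geometries. So what are you asking? How high is the barrier at the level that found the structures, and what does each of the other levels give for this same saddle point? One convention comes in here: unless the sentence names something else, read every energy as electronic energy at B3LYP-D3(BJ)/def2-SVP in the gas phase and every barrier as measured from the separated molecules.

At the level of the optimisation, the calculation gives a barrier of 13.4 kcal/mol in electronic energy above the separated molecules at B3LYP-D3(BJ)/def2-SVP in the gas phase. Now the single points, one level at a time. The first of them has a barrier of 20.3 kcal/mol in electronic energy above the separated molecules at B3LYP/def2-SVP//B3LYP-D3(BJ)/def2-SVP in the gas phase. What comes with another functional on the same basis set? Here you read a barrier of 13.6 kcal/mol in electronic energy above the separated molecules at PBE0-D3(BJ)/def2-SVP//B3LYP-D3(BJ)/def2-SVP in the gas phase. And the last level, which changes the basis set too? It yields a barrier of 18.7 kcal/mol in electronic energy above the separated molecules at ωB97M-V/def2-TZVP//B3LYP-D3(BJ)/def2-SVP in the gas phase.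

What about the two ends of the path? Take the levels in the same order. The optimised structures give a reaction energy that comes to -71.2 kcal/mol in electronic energy between the separate, relaxed molecules of the two sides at B3LYP-D3(BJ)/def2-SVP in the gas phase. Next stands a reaction energy that comes to -63.6 kcal/mol in electronic energy between the separate, relaxed molecules of the two sides at B3LYP/def2-SVP//B3LYP-D3(BJ)/def2-SVP in the gas phase. The third entry is a reaction energy that comes to -79.9 kcal/mol in electronic energy between the separate, relaxed molecules of the two sides at PBE0-D3(BJ)/def2-SVP//B3LYP-D3(BJ)/def2-SVP in the gas phase. The last one is a reaction energy that comes to -72.6 kcal/mol in electronic energy between the separate, relaxed molecules of the two sides at ωB97M-V/def2-TZVP//B3LYP-D3(BJ)/def2-SVP in the gas phase.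

Back to the barrier, then. How far is each single point from the level of the optimisation? Set against B3LYP-D3(BJ)/def2-SVP, B3LYP/def2-SVP//B3LYP-D3(BJ)/def2-SVP raises the barrier, counted from the separated molecules, by 6.9 kcal/mol; both barriers are in electronic energy in the gas phase. Next, set against B3LYP-D3(BJ)/def2-SVP, PBE0-D3(BJ)/def2-SVP//B3LYP-D3(BJ)/def2-SVP moves the barrier, counted from the separated molecules, by 0.2 kcal/mol: the two values count as about the same; both barriers are in electronic energy in the gas phase. And for the last level, set against B3LYP-D3(BJ)/def2-SVP, ωB97M-V/def2-TZVP//B3LYP-D3(BJ)/def2-SVP raises the barrier, counted from the separated molecules, by 5.3 kcal/mol; both barriers are in electronic energy in the gas phase.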